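The bonds to break in `CO[C:1]1=[C:7](c2ccccn2)[CH2:6][N:8]=[N:9][CH2:5]1>>CO[C:1]([C:7](c1ccccn1)=[CH2:6])=[CH2:5].[N:8]#[N:9]` are two, C6-N8 and C5-N9. As drawn, from left to right, this step is a retro-Diels-Alder loss of dinitrogen from a 3,6-dihydropyridazine to a diene. The reactant, `CO[C:1]1=[C:7](c2ccccn2)[CH2:6][N:8]=[N:9][CH2:5]1`, is a six-membered ring running through C1, C7, C6, N8, N9 and C5. C1 and C7 share the carbon-carbon double bond of the ring, and N8 and N9 share its nitrogen-nitrogen double bond. C5 and C6 are methylene carbons: C5 links N9 to C1, and C6 links N8 to C7. C1 carries a methoxy group through oxygen, and C7 carries a pyridine ring through the ring carbon next to the pyridine nitrogen. N8 and N9 leave as dinitrogen, `[N:8]#[N:9]`, in which N9-N8 is a triple bond. What remains of the ring is the open-chain diene `CO[C:1]([C:7](c1ccccn1)=[CH2:6])=[CH2:5]`. There C6-C7 rises to a double bond, C1-C5 rises to a double bond, and C7-C1 drops to a single bond. C5 and C6 become the terminal methylene ends of the diene, with C1 and C7 as its inner carbons. Nothing was optimised in a solvent model: the gas-phase geometries are kept, and the energy in such a model is computed on them as they are; one level serves throughout, B3LYP-D3(BJ)/def2-SVP, and the energies are electronic; every barrier is taken from the reactant at its lowest located minimum. The barrier of this step is 10.5 kcal/mol in the gas phase, 13.0 kcal/mol in a conductor-like polarizable continuum model of acetonitrile: the change of medium shifts the barrier by +2.5 kcal/mol. Taking the 345 counted steps of the class together, eight of ten shifts lie from +0.8 kcal/mol to +2.3 kcal/mol, around a median of +1.9 kcal/mol; this step, itself counted, lies above that span. Where a further step of this class comes in, the estimate of the barrier in the conductor-like model of acetonitrile is the value in the gas phase plus 1.9 kcal/mol; that estimate has a margin of 1.1 kcal/mol (so far does the span reach from its median); the margin speaks of the shift alone and leaves open whether the continuum model is right; more than half of the median shift is margin here (1.1 kcal/mol of 1.9 kcal/mol): the direction carries to a further step, the size much less so. Worked through for this step, 10.5 kcal/mol plus 1.9 kcal/mol equals 12.4 kcal/mol, beside 13.0 kcal/mol computed in the conductor-like model of acetonitrile, a distance of 0.6 kcal/mol, inside the margin; had nothing been added, 2.5 kcal/mol would lie between the two; a step past the span's end nearer the median may still be inside the margin, which goes by the longer side.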